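At the reactant end of the path stand two molecules: the sulfine `CC(=O)/C(C)=[S+]/[O-]` and the alkyne `C#CCOC(F)(F)F`. The reaction as drawn runs `CC(=O)/[C:5](C)=[S+:4]/[O-:8].FC(F)(F)OC[C:6]#[CH:7]>>CC(=O)[C@@:5]1(C)[S:4][O:8][C:6](COC(F)(F)F)=[CH:7]1`. As drawn, from left to right, this step is a 1,3-dipolar cycloaddition of a sulfine (a thiocarbonyl oxide) to an alkyne. This sulfine has two forms, and this step starts from the one with the larger group on carbon across from the oxygen; its barrier and reaction energy count from that form alone.

Read the sulfine by its atoms. C5 carries a methyl group and an acetyl group and is joined by a double bond to S4, which bears a formal positive charge. S4 in turn holds O8, which bears a formal negative charge. The three atoms C5, S4 and O8 form the chain that the alkyne has to bridge. In the alkyne, C6 and C7 share a triple bond. C7 carries a hydrogen atom, and C6 carries a methylene group that leads through an oxygen atom to a trifluoromethyl group.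

Now the product as drawn. Its ring has five atoms: C5, S4, O8, C6 and C7. Two bonds form, C5-C7 and O8-C6. C5-S4 drops to a single bond. C6 and C7 share a triple bond on the left of the arrow and a double bond on the right. C5 stands in the ring with four single bonds, still holding its methyl and acetyl groups, and S4 and O8 carry no formal charge in the drawn ring. The drawing leaves open how high the path climbs and where along it the transition state lies.

Two conventions apply from here on. Unless something else is named, barriers are counted from the complex of the two partners and given in electronic energy, in the gas phase, at B3LYP-D3(BJ)/def2-SVP. By bond order is meant the Wiberg bond order in the IAO basis, by charge the IAO charge.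

How far apart do C5 and C7, and O8 and C6, stand on the way up? At 25% of the stretch of the path in which the bonds change, the electronic energy at B3LYP-D3(BJ)/def2-SVP in the gas phase is 17.7 kcal/mol above the complex of the two partners, with C5-C7 at 2.31 Å (bond order 0.21), O8-C6 at 2.31 Å (0.16).

Where does the transition state lie? 37% of the stretch of the path in which the bonds change lies before the transition state.

How high is it? In the calculation, the climb comes out as a barrier that comes to 19.4 kcal/mol above the complex of the two partners, in electronic energy at B3LYP-D3(BJ)/def2-SVP in the gas phase. Beside it stands a barrier that comes to 26.5 kcal/mol above the complex of the two partners, in electronic energy at ωB97M-V/def2-TZVP//B3LYP-D3(BJ)/def2-SVP in the gas phase.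

How far have the two forming bonds come at that saddle point? At the transition state the two forming bonds stand, on average, at 31% of their change in bond order; under 40% counts as early and over 60% as late, so it is early; the per cent of the stretch measures something else, the place on the way. The path has a single stage.

Where do C5-C7 and O8-C6 stand on the far side of the transition state? At 49% of the stretch of the path in which the bonds change, the electronic energy at B3LYP-D3(BJ)/def2-SVP in the gas phase is 17.1 kcal/mol above the complex of the two partners, with C5-C7 at 2.01 Å (bond order 0.55), O8-C6 at 2.07 Å (0.43).

From the point at 49% of that stretch the energy has 72.4 kcal/mol yet to fall to the minimum at the product end of the path. The calculation gives a -55.3 kcal/mol reaction energy between the minima at the two ends of the path, in electronic energy at B3LYP-D3(BJ)/def2-SVP in the gas phase. The def2-SVP basis is too small for the bonds of oxidised sulfur. On the same geometries the more reliable ωB97M-V/def2-TZVP gives this step a reaction energy of -47.3 kcal/mol.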